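The question is how high the barrier of this step stands and what that height means in each kind of energy: `COC(=O)C[N:9]=[N+:6]=[N-:2].C1COC([C:5]#[CH:8])O1>>COC(=O)C[n:9]1[n:6][n:2][cH:8][c:5]1C1OCCO1`. N9 carries a methylene group bonded to the ester group. C5 carries the dioxolane ring through its acetal carbon, and C8 carries a hydrogen. N6 is the central nitrogen of the azide and N2 its terminal nitrogen. N9-C5 forms and N2-C8 forms, so a triazole ring closes that holds N9, N6, N2, C8 and C5. The ester-bearing methylene and the dioxolane ring thus come to stand on neighbouring ring atoms.

The step drawn here, read from left to right, is a 1,3-dipolar cycloaddition of an azide to an alkyne.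

The forecaster reasoned that the azide would act as the three-atom dipole and the alkyne as the two-atom partner. The forecaster judged the alkyne close to an unactivated one. The forecaster argued that the acetal oxygens would act only inductively. The forecaster reasoned that the ester would barely perturb the dipole from one carbon away. The forecaster thought that the two groups meeting on neighbouring atoms would make the approach harder. The forecaster inferred its barrier from these judgments. On the overall energy the forecaster reasoned that the azide was a high-energy dipole. The forecaster argued that two pi bonds would become two strong sigma bonds in a stable ring. The forecaster expected the neighbouring groups to cost the product a little.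

The setting, unless another is named: electronic energy, ωB97M-V/def2-TZVP//B3LYP-D3(BJ)/def2-SVP, the gas phase, with a barrier measured from the complex of the two partners. The calculation places the saddle point at a 20.5 kcal/mol barrier in electronic energy above the complex of the two partners at ωB97M-V/def2-TZVP//B3LYP-D3(BJ)/def2-SVP in the gas phase. Concerning the height of the climb, the blind forecast of 27.5 kcal/mol for the barrier in electronic energy above the complex of the two partners at ωB97M-V/def2-TZVP//B3LYP-D3(BJ)/def2-SVP in the gas phase lies 7.0 kcal/mol over the calculated value.

The same saddle point carries other numbers once the kind of energy changes. Zero-point energy is the vibrational energy that a molecule keeps even at absolute zero. With this term the saddle point stands at a 20.6 kcal/mol barrier in electronic energy with zero-point energy above the complex of the two partners at ωB97M-V/def2-TZVP//B3LYP-D3(BJ)/def2-SVP in the gas phase. The next kind is enthalpy, with a 19.6 kcal/mol barrier in enthalpy above the complex of the two partners at ωB97M-V/def2-TZVP//B3LYP-D3(BJ)/def2-SVP in the gas phase. Free energy comes after it, with a 22.5 kcal/mol barrier in free energy (harmonic, 1 atm) above the complex of the two partners at ωB97M-V/def2-TZVP//B3LYP-D3(BJ)/def2-SVP in the gas phase. The treatment of the low modes brings a 21.9 kcal/mol barrier in free energy (low modes after Grimme, 1 atm) above the complex of the two partners at ωB97M-V/def2-TZVP//B3LYP-D3(BJ)/def2-SVP in the gas phase. The standard state completes the series, with a 22.5 kcal/mol barrier in free energy (harmonic, 1 M) above the complex of the two partners at ωB97M-V/def2-TZVP//B3LYP-D3(BJ)/def2-SVP in the gas phase and a 21.9 kcal/mol barrier in free energy (low modes after Grimme, 1 M) above the complex of the two partners at ωB97M-V/def2-TZVP//B3LYP-D3(BJ)/def2-SVP in the gas phase.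

The step leads to a -71.8 kcal/mol reaction energy in electronic energy between the minima at the two ends of the path at B3LYP-D3(BJ)/def2-SVP in the gas phase. The same step comes to a -72.9 kcal/mol reaction energy in electronic energy between the minima at the two ends of the path at ωB97M-V/def2-TZVP//B3LYP-D3(BJ)/def2-SVP in the gas phase. The blind forecast of -61.0 kcal/mol for the reaction energy in electronic energy between the minima at the two ends of the path at ωB97M-V/def2-TZVP//B3LYP-D3(BJ)/def2-SVP in the gas phase lies 11.9 kcal/mol over the calculated value.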